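Two bonds to make in `[CH:9]#[N+:3][CH2-:5].FC(F)(F)C[C:2]#[CH:1]>>FC(F)(F)C[C:2]1=[CH:1][CH2:5][N:3]=[CH:9]1`: C9-C2 and C5-C1, and none is drawn as broken. Reading the left side: C5 is the methylene end with the formal minus charge, N3 carries the formal plus charge, and C9 bears one hydrogen and is triply bonded to N3. In the other molecule, C1 is the terminal carbon with its hydrogen, and C2 carries the methylene link to the trifluoromethyl group. C2-C1 and N3-C9 are triple on the left and stand double on the right. The product `FC(F)(F)C[C:2]1=[CH:1][CH2:5][N:3]=[CH:9]1` has a five-membered ring made of C2, C1, C5, N3 and C9.

The step drawn here, read from left to right, is a 1,3-dipolar cycloaddition of a nitrile ylide to an alkyne.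

The saddle point and the minima on both sides were optimised at B3LYP-D3(BJ)/def2-SVP, and every other level here is a single point on those geometries. The level is B3LYP-D3(BJ)/def2-SVP in the gas phase and the energies are given in electronic energy, unless something else is named; a barrier is counted from the separated molecules. Open questions for these notes: what does each of the other levels do to this barrier, and how high is the barrier at each one?

Shifts come first. Start with the level that keeps the basis set of the geometry's level: set against B3LYP-D3(BJ)/def2-SVP, B3LYP/def2-SVP//B3LYP-D3(BJ)/def2-SVP raises the barrier, counted from the separated molecules, by 4.8 kcal/mol, both in electronic energy in the gas phase. Then a change of basis set alone, taken twice. Here is the first of the pair: set against B3LYP-D3(BJ)/def2-SVP, B3LYP-D3(BJ)/6-31G(d)//B3LYP-D3(BJ)/def2-SVP lowers the barrier, counted from the separated molecules, by 1.5 kcal/mol, both in electronic energy in the gas phase. The second of the pair: set against B3LYP-D3(BJ)/def2-SVP, B3LYP-D3(BJ)/def2-TZVP//B3LYP-D3(BJ)/def2-SVP raises the barrier, counted from the separated molecules, by 1.2 kcal/mol, both in electronic energy in the gas phase. Now the two remaining functionals, each with its own basis set. Take the Minnesota one: set against B3LYP-D3(BJ)/def2-SVP, M06-2X/def2-TZVP//B3LYP-D3(BJ)/def2-SVP raises the barrier, counted from the separated molecules, by 2.4 kcal/mol, both in electronic energy in the gas phase. The range-separated one closes the round: set against B3LYP-D3(BJ)/def2-SVP, ωB97X-D/6-311+G(d,p)//B3LYP-D3(BJ)/def2-SVP raises the barrier, counted from the separated molecules, by 2.2 kcal/mol, both in electronic energy in the gas phase.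

Now the barriers themselves, in that same order of levels, headed by the geometry's level. On the geometries optimised at B3LYP-D3(BJ)/def2-SVP, the saddle point's and those of the minima on both sides, the barrier in electronic energy above the separated molecules in the gas phase comes to 5.5 kcal/mol at B3LYP-D3(BJ)/def2-SVP, 10.3 kcal/mol at B3LYP/def2-SVP, 4.0 kcal/mol at B3LYP-D3(BJ)/6-31G(d), 6.7 kcal/mol at B3LYP-D3(BJ)/def2-TZVP, 7.9 kcal/mol at M06-2X/def2-TZVP and 7.7 kcal/mol at ωB97X-D/6-311+G(d,p).

What about the energy of the whole step, from the separate starting molecules to the ring? The calculation gives a reaction energy between the separate, relaxed molecules of the two sides, in electronic energy at B3LYP-D3(BJ)/def2-SVP in the gas phase that comes to -94.1 kcal/mol, and beside it stands a reaction energy between the separate, relaxed molecules of the two sides, in electronic energy at B3LYP/def2-SVP//B3LYP-D3(BJ)/def2-SVP in the gas phase that comes to -88.7 kcal/mol. Next in the same order come a reaction energy between the separate, relaxed molecules of the two sides, in electronic energy at B3LYP-D3(BJ)/6-31G(d)//B3LYP-D3(BJ)/def2-SVP in the gas phase that comes to -98.0 kcal/mol and a reaction energy between the separate, relaxed molecules of the two sides, in electronic energy at B3LYP-D3(BJ)/def2-TZVP//B3LYP-D3(BJ)/def2-SVP in the gas phase that comes to -88.5 kcal/mol. The round ends with a reaction energy between the separate, relaxed molecules of the two sides, in electronic energy at M06-2X/def2-TZVP//B3LYP-D3(BJ)/def2-SVP in the gas phase that comes to -92.2 kcal/mol and a reaction energy between the separate, relaxed molecules of the two sides, in electronic energy at ωB97X-D/6-311+G(d,p)//B3LYP-D3(BJ)/def2-SVP in the gas phase that comes to -98.0 kcal/mol.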